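In the reaction `O[C:4](CC=[CH2:1])=[O:5]>>O[C:4]1([OH:5])CC=[CH:1]1`, the reactant carries a carboxylic acid group at one end of its chain and a terminal vinyl group at the other, with one methylene group between them. What changes in this step is this: a carbon-carbon bond forms, a hydrogen-oxygen bond forms, a carbon-hydrogen bond breaks and a carbon-oxygen double bond becomes a single bond; the class of this step holds steps that start from one molecule, taken from two public data sets and computed anew, that share one pattern of such changes with it. Of a structure only the changing bonds, and which of them have an atom in common, decide on membership; 10 non-hydrogen atoms is the largest member's size. C4 is the carboxyl carbon: it bears a hydroxyl group, the carbonyl oxygen O5 and the methylene group of the chain, and it carries no hydrogen. C1 is the terminal alkene carbon, a methylene end with two hydrogens, one of them H1, and a double bond to the neighbouring alkene carbon. The methylene group joins that neighbouring carbon to C4. Along the chain, C4 and C1 lie three bonds apart. The molecule is neutral as drawn, and no atom in it bears a formal charge. In the step, C1-H1 breaks and O5-H1 forms, C4-C1 forms, and C4-O5 drops to a single bond. At the saddle point the reacting atoms C4, C1, H1 and O5 form a ring of four atoms. The product is a cyclobutene: the new C4-C1 bond closes a four-membered carbon ring. In it C4 now bears two hydroxyl groups, one of them made up of O5 and H1, and C1 now bears one hydrogen. Both barriers count from the minimum at the reactant end of the path, at B3LYP-D3(BJ)/def2-SVP, with geometries and harmonic frequencies of that level, as an ideal gas at 298.15 K and 1 atm; in this class one molecule passes through the saddle point. To reach a free energy of activation the electronic barrier is corrected for zero-point energy, for thermal enthalpy and, through minus the temperature times its change, for entropy. This step's barrier goes from 87.1 kcal/mol in electronic energy to 86.8 kcal/mol in free energy: by -0.3 kcal/mol. 96 steps of the class are counted: their median correction is -2.3 kcal/mol, and four of five run from -3.3 kcal/mol to -1.1 kcal/mol; this step's correction lies over that range. A margin of 1.2 kcal/mol around the electronic barrier less 2.3 kcal/mol took in at least four in five of these steps: keep it for a further step. Applied here the rule yields 84.8 kcal/mol, the calculation 86.8 kcal/mol; that leaves 2.0 kcal/mol, which is outside the margin.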